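`CO[C:1]1=[C:9](C)[CH2:11][CH:4]=[CH:3][CH2:7]1`

Look at the six-membered ring as drawn. C1 carries a methoxy group, and C9, its double-bonded neighbour, carries a methyl group. C3 and C4 share the second double bond. C7 sits next to C1 and C11 next to C9; these two saturated carbons stand opposite each other in the ring, and they hold the reacting hydrogens H7 and H11. Here is the step: `CO[C:1]1=[C:9](C)[CH2:11][CH:4]=[CH:3][CH2:7]1>>CO[c:1]1[c:9](C)[cH:11][cH:4][cH:3][cH:7]1.[H][H]`. As drawn, from left to right, this step is a loss of dihydrogen from a cyclohexa-1,4-diene to an arene. What must change? The bond H11-H7 forms, while H11-C11 and C7-H7 break.

What would you expect from these structures alone? The forecaster reasoned that the gain from the arene ring would come only when both hydrogens had left, so it expected a single stage and no intermediate. The forecaster judged that the methoxy group on C1 and the methyl group on C9 would loosen the two carbon-hydrogen bonds to a comparable degree, so it expected H11-C11 and C7-H7 to stretch in step. The forecaster argued that the drive toward the arene should pull the transition state toward the reactant side, but it reasoned that the need to stretch both bonds should keep it near the middle. The forecaster concluded that the transition state would be central. The forecaster reasoned that the barrier would be set by two carbon-hydrogen bonds that would have to be stretched before the arene ring and the H11-H7 bond had paid anything back; it mistook these for strong carbon-hydrogen bonds, though they are doubly allylic and comparatively weak.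

Now to the calculation. For what comes, energies are given in electronic energy at B3LYP-D3(BJ)/def2-SVP in the gas phase, unless something else is named, and a barrier is counted from the minimum at the reactant end of the path. Likewise, by bond order is meant the Wiberg bond order in the IAO basis, by charge the IAO charge.

The atoms to watch are H11 and H7, and at 3% of the stretch of the path in which the bonds change the electronic energy at B3LYP-D3(BJ)/def2-SVP in the gas phase is 23.5 kcal/mol above the minimum at the reactant end of the path, with H11-H7 at 1.61 Å (bond order 0.04), H11-C11 at 1.16 Å (0.86), C7-H7 at 1.15 Å (0.86).

Where does the transition state lie? The transition state lies at 35% of the stretch of the path in which the bonds change.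

How high does it stand? Recomputed on the same structures, the climb comes out as a barrier of 51.4 kcal/mol in electronic energy above the minimum at the reactant end of the path at ωB97M-V/def2-TZVP//B3LYP-D3(BJ)/def2-SVP in the gas phase. The geometry's own level gives a barrier of 47.6 kcal/mol in electronic energy above the minimum at the reactant end of the path at B3LYP-D3(BJ)/def2-SVP in the gas phase. The blind forecast of 42.0 kcal/mol for the barrier in electronic energy above the minimum at the reactant end of the path at B3LYP-D3(BJ)/def2-SVP in the gas phase was 5.6 kcal/mol too low.

Do the two carbon-hydrogen bonds change one after the other? The blind forecast that the two bonds would change together along the path holds: along the path H11-C11 and C7-H7 change together. H11-C11 and C7-H7 are about equally far along at the transition state.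

Now take the saddle point as a whole: the blind forecast that the transition state would be central holds: the three forming and breaking bonds have made 47% of their change in bond order at the transition state, on average: by that measure (under 40% early, over 60% late) it is central; where it lies on the way, in per cent of the stretch, is another measure. The blind forecast that the path would run in one stage holds: along the path the bonds change in one stage.

Return now to H11-H7 and C7-H7, where at 95% of the stretch of the path in which the bonds change the electronic energy at B3LYP-D3(BJ)/def2-SVP in the gas phase is 21.7 kcal/mol above the minimum at the reactant end of the path, with H11-H7 at 0.77 Å (bond order 0.93), H11-C11 at 2.09 Å (0.05), C7-H7 at 2.09 Å (0.05). The point at 95% of that stretch is not the path's end: its energy stands 26.7 kcal/mol above the minimum at the product end of the path. The step has a -5.0 kcal/mol reaction energy in electronic energy between the minima at the two ends of the path at B3LYP-D3(BJ)/def2-SVP in the gas phase.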